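`C[C@@H]1C(C)(C)[CH2:8][O:5]1`

Three bonds carry the step as drawn: C8-H8a breaks, C8-H8b breaks, and H8a-H8b forms. Both hydrogens leave from the same carbon, the methylene member of the four-membered ring in `C[C@H]1OCC1(C)C`, and they leave as one molecule, `[H][H]`. The labelled equation is `C[C@@H]1C(C)(C)[CH2:8][O:5]1>>C[C@@H]1C(C)(C)[C-:8]=[O+:5]1.[H][H]`.

In the reactant, C8 is bonded to the ring oxygen O5, to the quaternary carbon that bears two methyl groups, and to H8a and H8b. In the product `C[C@H]1[O+:5]=[C-:8]C1(C)C` the same carbon keeps its two ring neighbours and has no hydrogen; the drawing places a negative formal charge on C8, a positive one on O5, and a double bond between them. The four-membered ring stays intact, and the methyl-bearing stereocentre next to O5 is drawn unchanged on both sides. At the saddle point the reacting atoms C8, H8a and H8b form a ring of three atoms.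

The saddle point and the minima on either side of it were optimised at B3LYP-D3(BJ)/def2-SVP in the gas phase; every other level discussed below is a single-point evaluation on those structures. What this case can show is therefore limited and specific. How high is the barrier for expelling both hydrogens from one carbon? What does each of the other levels give for it? What does each give for the energy of the products relative to the reactant? And by how much does the barrier move when the level is exchanged?

A convention comes before any energy: unless something else is named, an energy here is an electronic energy at B3LYP-D3(BJ)/def2-SVP in the gas phase, and a barrier is counted from the minimum at the reactant end of the path. For the climb to the three-membered arrangement, on the geometries optimised at B3LYP-D3(BJ)/def2-SVP, the saddle point's and those of the minima on both sides, the barrier in electronic energy above the minimum at the reactant end of the path in the gas phase comes to 87.6 kcal/mol at B3LYP/def2-SVP, 93.3 kcal/mol at M06-2X/def2-TZVP, 90.6 kcal/mol at ωB97M-V/def2-TZVP and 86.9 kcal/mol at B3LYP-D3(BJ)/def2-SVP.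

The reaction energies are taken one level at a time. The calculation gives a reaction energy of 74.4 kcal/mol in electronic energy between the minima at the two ends of the path at B3LYP-D3(BJ)/def2-SVP in the gas phase. As a single point it then gives a reaction energy of 73.4 kcal/mol in electronic energy between the minima at the two ends of the path at B3LYP/def2-SVP//B3LYP-D3(BJ)/def2-SVP in the gas phase. The next functional yields a reaction energy of 73.8 kcal/mol in electronic energy between the minima at the two ends of the path at M06-2X/def2-TZVP//B3LYP-D3(BJ)/def2-SVP in the gas phase. The remaining one yields a reaction energy of 71.8 kcal/mol in electronic energy between the minima at the two ends of the path at ωB97M-V/def2-TZVP//B3LYP-D3(BJ)/def2-SVP in the gas phase.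

The shifts of the barrier against the level of the geometries complete what this one saddle point shows. According to the calculation, going from B3LYP-D3(BJ)/def2-SVP to B3LYP/def2-SVP//B3LYP-D3(BJ)/def2-SVP, in electronic energy in the gas phase, moves the barrier, counted from the minimum at the reactant end of the path, by 0.7 kcal/mol, which counts as about the same. For the second functional, going from B3LYP-D3(BJ)/def2-SVP to M06-2X/def2-TZVP//B3LYP-D3(BJ)/def2-SVP, in electronic energy in the gas phase, raises the barrier, counted from the minimum at the reactant end of the path, by 6.3 kcal/mol. For the third, going from B3LYP-D3(BJ)/def2-SVP to ωB97M-V/def2-TZVP//B3LYP-D3(BJ)/def2-SVP, in electronic energy in the gas phase, raises the barrier, counted from the minimum at the reactant end of the path, by 3.7 kcal/mol.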